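`O=c1o[cH:4][c:3](C(F)(F)F)[cH:9][cH:2]1.O=[N+]([O-])c1ccc([C:5]#[CH:7])cc1>>O=C1O[C@H:4]2[C:3](C(F)(F)F)=[CH:9][C@@H:2]1[CH:7]=[C:5]2c1ccc([N+](=O)[O-])cc1`

`O=c1o[cH:4][c:3](C(F)(F)F)[cH:9][cH:2]1.CS[C:5]#[CH:7]>>CS[C:5]1=[CH:7][C@H:2]2C(=O)O[C@@H:4]1[C:3](C(F)(F)F)=[CH:9]2`

Taken from left to right as drawn, each of the two reactions is a Diels-Alder reaction of a 2-pyrone with an alkyne.

Both reactions start from one and the same pyrone, `O=c1[cH:2][cH:9][c:3](C(F)(F)F)[cH:4]o1`, with a trifluoromethyl group on C3 and a hydrogen on each of C2, C4 and C9. The other molecule on the left-hand side is in each case a terminal alkyne, with its triple bond between C5 and C7 and a hydrogen on C7: `C#Cc1ccc([N+](=O)[O-])cc1` in the 4-nitrophenyl member, `C#CSC` in the methylthio member. The right-hand side of each reaction is a single bridged bicyclic adduct: `O=C1O[C@@H]2C(c3ccc([N+](=O)[O-])cc3)=C[C@H]1C=C2C(F)(F)F` in the 4-nitrophenyl member, `CSC1=C[C@@H]2C=C(C(F)(F)F)[C@H]1OC2=O` in the methylthio member.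

In both members the right-hand side has two bonds that the left-hand side lacks, C2-C7 and C4-C5, and as drawn no bond breaks. C7-C5, triple on the left, is a double bond on the right. In the former pyrone ring, C2-C9 and C3-C4 drop to single bonds, and C9-C3 rises to a double bond.

The one group that differs is the substituent on C5. In the 4-nitrophenyl member a carbon of a benzene ring is attached to C5, and the nitro group stands para to that carbon. In the methylthio member a sulfur atom is attached to C5, and the sulfur bears a methyl group. On the left-hand side this group sits directly on an atom of the triple bond, next to C7. On the right-hand side it sits on the same atom, which now holds the new bond to C4 and the double bond to C7; C2 is further off.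

Only the level changes; the reaction energies stay electronic and in the gas phase; lower means more negative or less positive, and a lower member is named only where the two differ by more than 1.0 kcal/mol; both reaction energies are defined alike: the difference between the separate, relaxed molecules of the two sides, with the left-hand side subtracted; reactants and products keep the structures optimised at B3LYP-D3(BJ)/def2-SVP, at whichever level their energy is computed.

Taken at B3LYP-D3(BJ)/def2-SVP, the reaction energy is -38.7 kcal/mol in the 4-nitrophenyl member's case and -41.4 kcal/mol in the methylthio member's; the difference comes to 2.7 kcal/mol, and the lower value belongs to the methylthio member.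

For the reaction energy at ωB97M-V/def2-TZVP the calculation returns -40.0 kcal/mol for the 4-nitrophenyl member and -42.6 kcal/mol for the methylthio member; the two differ by 2.6 kcal/mol, with the methylthio member the lower.

Subtracting the 4-nitrophenyl member's reaction energy from the methylthio member's gives the energy of a formal exchange: the methylthio member's reaction forwards, the 4-nitrophenyl member's backwards.

The step from B3LYP-D3(BJ)/def2-SVP to ωB97M-V/def2-TZVP changes the reaction energy of the 4-nitrophenyl member by -1.3 kcal/mol and that of the methylthio member by -1.2 kcal/mol: the difference goes from -2.7 kcal/mol to -2.6 kcal/mol, a change of 0.1 kcal/mol.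

For this class the count runs over 550 pairs, which draw on 320 reactions: 0.4 kcal/mol is the median size of a difference's change, 2.0 kcal/mol that of a reaction energy's shift; in eight pairs out of ten the change is 0.9 kcal/mol or less; a lower member is named at B3LYP-D3(BJ)/def2-SVP in 430 pairs; at ωB97M-V/def2-TZVP that member stays lower in 405, gives way in none, and the call is too close in 25; this pair was itself counted for the class.

In the case of one more pair from this class, estimate the difference at ωB97M-V/def2-TZVP by the one at B3LYP-D3(BJ)/def2-SVP; eight times out of ten the two lie within 0.9 kcal/mol; of the 430 ranked pairs the ranking survives in 405; one reaction energy alone shifts by 2.0 kcal/mol in the median, at least double the 0.4 kcal/mol of a difference; the 0.9 kcal/mol reflects how the differences scatter, not how accurate either level is.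

This pair: a change of 0.1 kcal/mol in the difference, within the 0.9 kcal/mol that covers eight pairs in ten; the methylthio member stays the lower member, at B3LYP-D3(BJ)/def2-SVP and at ωB97M-V/def2-TZVP.

How often such an estimate holds was counted on some computed cases of the class; for further cases it may hold less often.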